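`C=[C:8]([C:5](N)=O)/[C:9](N)=[CH:6]/O`

What has to happen to the bonds? C5-C6 forms and C5-C8 breaks. That is what the drawn structures of `C=[C:8]([C:5](N)=O)/[C:9](N)=[CH:6]/O>>C=[C:8]=[C:9](N)[C@@H:6](O)[C:5](N)=O` demand. In the reactant `C=[C:8]([C:5](N)=O)/[C:9](N)=[CH:6]/O` the amide carbon C5 is attached to C8, and C8 is joined through C9 to C6, the carbon that carries the hydroxyl group. In the product `C=[C:8]=[C:9](N)[C@@H:6](O)[C:5](N)=O` the same amide carbon is attached to C6. The amide group has therefore moved from one end of the C8, C9, C6 chain to the other. C9-C8 rises to a double bond, and C9-C6 drops to a single bond. C8 now belongs to an allene, and C6 has become a stereocentre.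

What does the saddle point look like? The reacting atoms C5, C8, C9 and C6 form a ring of four atoms there. The saddle point and the minima on both sides of it were optimised at B3LYP-D3(BJ)/def2-SVP in the gas phase; every other level named below is a single point on those structures.

How high is the climb, and how is it counted? A convention is needed: energies are given in electronic energy at B3LYP-D3(BJ)/def2-SVP in the gas phase, unless something else is named, and a barrier is counted from the minimum at the reactant end of the path. For the migration of the amide group the calculation finds a barrier of 69.0 kcal/mol in electronic energy above the minimum at the reactant end of the path at B3LYP-D3(BJ)/def2-SVP in the gas phase. Where does the path end? The allene lies at a reaction energy of 14.1 kcal/mol in electronic energy between the minima at the two ends of the path at B3LYP-D3(BJ)/def2-SVP in the gas phase.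

A sceptic now asks what the number owes to its level. What remains once the dispersion term is taken away? The single points yield a barrier of 69.4 kcal/mol in electronic energy above the minimum at the reactant end of the path at B3LYP/def2-SVP//B3LYP-D3(BJ)/def2-SVP in the gas phase, with a reaction energy of 13.8 kcal/mol in electronic energy between the minima at the two ends of the path at B3LYP/def2-SVP//B3LYP-D3(BJ)/def2-SVP in the gas phase. As for the term itself, at B3LYP-D3(BJ)/def2-SVP, in electronic energy, the D3(BJ) dispersion term moves the barrier, counted from the minimum at the reactant end of the path, by 0.3 kcal/mol, which counts as about the same.

And what comes of the third level, which differs from the geometry's own in its name on both sides of the slash? This level returns a barrier of 68.8 kcal/mol in electronic energy above the minimum at the reactant end of the path at M06-2X/def2-TZVP//B3LYP-D3(BJ)/def2-SVP in the gas phase, and for the two ends of the path a reaction energy of 13.9 kcal/mol in electronic energy between the minima at the two ends of the path at M06-2X/def2-TZVP//B3LYP-D3(BJ)/def2-SVP in the gas phase. How wide is the gap to the starting value? The answer is that going from B3LYP-D3(BJ)/def2-SVP to M06-2X/def2-TZVP//B3LYP-D3(BJ)/def2-SVP, in electronic energy in the gas phase, moves the barrier, counted from the minimum at the reactant end of the path, by 0.3 kcal/mol, which counts as about the same.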